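`CC(C)C/[CH:7]=[CH:4]/[CH2:3][B:8](Cl)Cl`

Which bonds have to be made and broken? Find B8-C7 and B8-C3 in this reaction: `CC(C)C/[CH:7]=[CH:4]/[CH2:3][B:8](Cl)Cl>>CC(C)C[C@H:7]([CH:4]=[CH2:3])[B:8](Cl)Cl`. The step drawn here, read from left to right, is a 1,3-borotropic shift of an allylboron compound.

What stands on the left? You have an open chain with a boron atom, B8, that carries two chlorines and is bonded to the methylene carbon C3. C3 is joined to C4, and C4 is double-bonded to C7, with the chain drawn trans across that double bond. C7 bears one hydrogen and an isobutyl group. What happens at boron? B8 passes from C3 to C7: B8-C7 forms and B8-C3 breaks. What happens between those two carbons? C4-C7 drops to a single bond and C3-C4 rises to a double bond. What stands on the right, then? You have an isomer of the reactant with a vinyl group made of C4 and C3, and C3 is now a terminal methylene end. Look at C7 there: its four partners are B8, C4, the isobutyl group and one hydrogen, all different, and the drawing gives this carbon a defined configuration.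

The energies are electronic, in the gas phase; both levels are run on one set of geometries, from B3LYP-D3(BJ)/def2-SVP; reaction energies are differences between the reactant and the product, each at its lowest located minimum. At B3LYP/def2-SVP this step's reaction energy is 5.2 kcal/mol; at B3LYP-D3(BJ)/def2-SVP it is 2.5 kcal/mol: a shift of -2.7 kcal/mol. In this class, with 211 steps counted, the same change of level shifts the reaction energy by -1.9 kcal/mol in the median, by -2.9 kcal/mol to -0.8 kcal/mol in eight of ten; this step is among those counted and lies inside that span. As to a further step of the class, its reaction energy at B3LYP/def2-SVP less 1.9 kcal/mol stands for the one at B3LYP-D3(BJ)/def2-SVP, with a margin of 1.1 kcal/mol (how far that span reaches from its median); what the margin covers is the shift's spread among the counted steps, not the error of either level. Applied to this step, the rule turns 5.2 kcal/mol into 3.3 kcal/mol (less 1.9 kcal/mol); at B3LYP-D3(BJ)/def2-SVP the calculation gives 2.5 kcal/mol, a gap of 0.8 kcal/mol, inside the margin.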